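Here is your step, `C=[C:8]=[N:7]/[CH:5]=[CH:9]/C>>C=[C:8]1[N:7]=[CH:5][CH:9]1C`: what has to be made and broken between C9, C8, C5 and N7? A carbon-carbon bond forms, a carbon-nitrogen single bond becomes a double bond, a carbon-carbon double bond becomes a single bond and a carbon-nitrogen double bond becomes a single bond: this step and the other members of its class, steps that start from one molecule, taken from a public data set and computed anew, share this pattern of bonds. For the class it counts which bonds change and which of them share an atom, nothing else in the molecule; no member has more than 10 non-hydrogen atoms. What do you have in front of you at the start? The reactant `C=[C:8]=[N:7]/[CH:5]=[CH:9]/C` is an open chain of six heavy atoms. Start at the methylene end. The terminal methylene carbon is double-bonded to C8, and C8 is double-bonded to N7, which gives C8 two double bonds and no hydrogen. N7 bears no hydrogen either and is singly bonded to C5. C5 carries one hydrogen and a double bond to C9, drawn trans, with N7 and the methyl group on opposite sides. C9 carries one hydrogen and that methyl group. Which atoms have to meet? C8 and C9, the two ends of the stretch C8, N7, C5, C9. C9-C8 forms as a new single bond. C5-C9 drops to a single bond, C5-N7 rises to a double bond, and N7-C8 drops to a single bond. What is new in the product `C=[C:8]1[N:7]=[CH:5][CH:9]1C`? It has a four-membered ring, C9 now bears four single bonds, and the one double bond at C8 is the one to its methylene carbon. Counted from the minimum at the reactant end of the path: electronic energies, gas phase, geometries from B3LYP-D3(BJ)/def2-SVP throughout. The barrier of this step: 39.3 kcal/mol at B3LYP/def2-SVP; 38.7 kcal/mol at B3LYP-D3(BJ)/def2-SVP; the move, -0.6 kcal/mol. Among the 289 steps of its class computed alike the median move is -0.3 kcal/mol; between -0.8 kcal/mol and +0.1 kcal/mol lie eight of ten: this step lies inside that span. A small median move, -0.3 kcal/mol: the allowance is what to mind; the barrier at B3LYP-D3(BJ)/def2-SVP of a next step computed alike is estimated by its barrier at B3LYP/def2-SVP with the class's median added, give or take 0.5 kcal/mol: in the class itself that held for eight of ten or more of the steps. With nothing added this step's barriers at B3LYP/def2-SVP and at B3LYP-D3(BJ)/def2-SVP lie 0.6 kcal/mol apart; the class's median added gives a sum of 39.0 kcal/mol, 0.3 kcal/mol away: within the allowance. This step is itself among the 289 steps counted.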